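Let us read the structures as drawn. The first reaction on the board is `O=C1CC[N+:9](=[CH2:1])[N-:4]1.C1CC1[CH:6]=[CH2:7]>>O=C1CC[N:9]2[CH2:1][CH2:7][C@H:6](C3CC3)[N:4]12`. We have the dipole `[CH2:1]=[N+:9]1CCC(=O)[N-:4]1`, with a methylene end at C1, N9 in the middle and N4 at the other end, and N4 also carries the ring carbonyl group. The partner is the alkene `[CH2:7]=[CH:6]C1CC1`, where C7 is a bare methylene end and C6 holds a cyclopropyl group. C1 goes onto C7 and N4 goes onto C6, so two bonds form and a new ring closes. For the second reaction we keep the dipole and swap the alkene for `[CH2:7]=[CH:6]C(=O)OC`. The one change is the group on C6, an atom that gains a bond: methoxycarbonyl now stands where cyclopropyl stood.

What should that change do? The forecaster reasoned that the occupied orbital of the dipole would meet the empty orbital of the alkene. It expected the ester group to lower that empty orbital. The forecaster thought a cyclopropyl group would do nothing comparable for it. It expected the methoxycarbonyl member to have the lower barrier, and it guessed a definite gap between the two.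

Unless the sentence names something else, read every energy as electronic energy at ωB97M-V/def2-TZVP on geometries from B3LYP-D3(BJ)/def2-SVP in the gas phase and every barrier as measured from the separated molecules. For the direction of the effect in the calculation, the blind forecast that the methoxycarbonyl member would have the lower barrier holds: the barrier in electronic energy above the separated molecules at ωB97M-V/def2-TZVP//B3LYP-D3(BJ)/def2-SVP in the gas phase for the cyclopropyl member, 7.7 kcal/mol, is higher than that for the methoxycarbonyl member, 2.7 kcal/mol. As to the size, the blind forecast of 5.0 kcal/mol for the gap by which the methoxycarbonyl member would lie below the other, both barriers taken in electronic energy above the separated molecules at ωB97M-V/def2-TZVP//B3LYP-D3(BJ)/def2-SVP in the gas phase, came out exactly right, which counts as a hit. Across the pair, the calculation has it that the barrier in electronic energy above the separated molecules at ωB97M-V/def2-TZVP//B3LYP-D3(BJ)/def2-SVP in the gas phase of the methoxycarbonyl member lies 5.0 kcal/mol below that of the cyclopropyl member.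

Now we go to the two transition states and take them one at a time. In the optimised structures the cyclopropyl member is endo, and the methoxycarbonyl member is endo and s-cis. The changed group stands on C6. The bonds to ask about are N4-C6, then C1-C7. Charges are IAO charges and bond orders are Wiberg bond orders in the IAO basis, at B3LYP-D3(BJ)/def2-SVP. We compare the two members on these bonds: the two members are about the same in the share of its change in bond order that C1-C7 has made, the share of its change in bond order that N4-C6 has made and the charge on C1, all at the transition state. Inside one member we can also set the two bonds against each other: at the transition state of the methoxycarbonyl member, N4-C6 is less advanced than C1-C7. Looking along the path of each reaction, the transition state is early in both members. At the product end of the step, the reaction energy in electronic energy between the separate, relaxed molecules of the two sides at ωB97M-V/def2-TZVP//B3LYP-D3(BJ)/def2-SVP in the gas phase for the methoxycarbonyl member, -43.9 kcal/mol, is higher than that for the cyclopropyl member, -47.5 kcal/mol.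

Now the charges on the reacting atoms. On C6, the carbon that carries the changed group, the charge on C6 at the transition state of the cyclopropyl member, -0.08 e, is more positive than that at the transition state of the methoxycarbonyl member, -0.17 e. At N4, the atom across from it, the charge on N4 at the transition state of the cyclopropyl member, -0.31 e, is more negative than that at the transition state of the methoxycarbonyl member, -0.28 e. Along the alkene at C7, the charge on C7 at the transition state of the cyclopropyl member, -0.32 e, is more negative than that at the transition state of the methoxycarbonyl member, -0.27 e.

Does the charge on C7 go along with the barrier here?

In this pair the lower barrier in electronic energy above the separated molecules at ωB97M-V/def2-TZVP//B3LYP-D3(BJ)/def2-SVP in the gas phase goes with the less negative charge on C7 at the transition state.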